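`[CH:6]#[N+:2][NH-:1].CN(Cc1ccccc1)[C:7]#[N:9]>>CN(Cc1ccccc1)[c:7]1[nH:1][n:2][cH:6][n:9]1`

Groups at the reacting atoms, as drawn: C6 bears one hydrogen and is triple-bonded to N2. N2 carries the positive charge, and N1, next to it, carries the negative charge and one hydrogen. The molecule on the left is a bare three-atom chain of C6, N2 and N1, with hydrogens as its only substituents. The molecule on the right is a tertiary amine whose nitrogen holds a methyl group, a benzyl group and a cyano group. C7 is the cyano carbon, triple-bonded to N9, and the amine nitrogen sits directly on C7. N9 is the terminal atom and bears nothing else.

The two ends of the chain add across the cyano group: C6-N9 forms at one end and N1-C7 forms at the other, while C6-N2 and N9-C7 each drop to a double bond. The new ring in the product has five atoms; in it N1 and C6 each bear a hydrogen, C7 bears the amine nitrogen, and N2 and N9 bear nothing outside the ring.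

As drawn, this reaction is a 1,3-dipolar cycloaddition of a nitrile imine to a nitrile; a card (the numbers of one class's reactions, counted together) of that class is counted over 55 such reactions that we have computed ourselves; without exception they pair a nitrile imine with a nitrile whose cyano group stands on a saturated carbon or an aromatic ring, a cyanoformate ester, a carbamoyl cyanide, a sulfonyl cyanide, or an N,N-disubstituted cyanamide. Energies are electronic energies at ωB97M-V/def2-TZVP//B3LYP-D3(BJ)/def2-SVP in the gas phase; a barrier counts from the separated molecules. From 2.1 kcal/mol to 8.5 kcal/mol run the middle eight tenths of the card's barriers; the median of all is 5.7 kcal/mol. Estimating each member by the median of all the others gives a mean absolute error of 2.3 kcal/mol, and 47% of the members come out within two kcal/mol. For this reaction, left out of the count, the card says 5.6 kcal/mol. The barrier that the calculation finds for this reaction is 8.2 kcal/mol. This reaction's barrier falls inside the span of eight of ten of the card's barriers. By 2.6 kcal/mol the estimate is too low: a miss about as large as the card's mean error, 2.3 kcal/mol. At the saddle point, in eight of ten of the card's reactions C6-N9 measures between 1.96 Å and 2.38 Å; the card's estimate is 2.11 Å, the calculated length 1.94 Å; in eight of ten of the card's reactions N1-C7 measures between 2.14 Å and 2.70 Å; the card's estimate is 2.34 Å, the calculated length 2.73 Å. Which of the two forming bonds is the longer, the estimate has right: N1-C7.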